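Trust nothing that has been neither drawn nor computed, and begin with the drawing: `Fc1ccc([C:3]#[N+:7][CH2-:1])cc1.COB(OC)[C:2]#[CH:5]>>COB(OC)[C:2]1=[CH:5][C:3](c2ccc(F)cc2)=[N:7][CH2:1]1`. In the first partner, C3 carries the para-fluorophenyl ring and is bonded to N7; N7 in turn carries C1, a methylene end with two hydrogens. In the second partner, C2 carries the boron atom with its two methoxy groups, and C5 carries one hydrogen. C2 holds no hydrogen in either drawing, and C5 holds one in both. As drawn, from left to right, this step is a 1,3-dipolar cycloaddition of a nitrile ylide to an alkyne. Two bonds form, C3-C5 and C1-C2. C5-C2 and C3-N7 are each drawn triple on the left and double on the right. The product as drawn holds a five-membered ring with one nitrogen in it. In that drawing the boron atom stays on C2, the aryl ring stays on C3, and N7 lies between C3 and C1.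

A drawing holds no energies, and a sceptic wants the terms defined before any number appears. Two conventions, then. Unless something else is named, an energy here is an electronic energy at B3LYP-D3(BJ)/def2-SVP in the gas phase, and a barrier is counted from the complex of the two partners. By bond order is meant the Wiberg bond order in the IAO basis, by charge the IAO charge.

Now to the atoms. C3 and C5 are unbonded on the left, and so are C1 and C2. How far apart do they stand? 3% into the stretch of the path in which the bonds change, the electronic energy at B3LYP-D3(BJ)/def2-SVP in the gas phase stands at 3.3 kcal/mol above the complex of the two partners; C3-C5 is 2.61 Å long (bond order 0.10), C1-C2 is 2.98 Å long (0.05).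

C3 and C5, C1 and C2: the same four atoms carry the next questions. Where does the transition state lie? The transition state comes at 25% of the stretch of the path in which the bonds change. How far have the bond changes come there? Judged by how far the bond changes have come at the transition state, 17% on average (under 40% early, over 60% late), the transition state is early; the per cent of the stretch says where it lies on the way, which is another measure. The path runs in one stage. How high is the transition state? The calculation gives a barrier in electronic energy above the complex of the two partners at B3LYP-D3(BJ)/def2-SVP in the gas phase that comes to 4.8 kcal/mol. Beside it stands a barrier in electronic energy above the complex of the two partners at ωB97M-V/def2-TZVP//B3LYP-D3(BJ)/def2-SVP in the gas phase that comes to 7.2 kcal/mol.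

Further along the path, what lengths and bond orders do C3-C5 and C1-C2 have? 74% into the stretch of the path in which the bonds change, the electronic energy at B3LYP-D3(BJ)/def2-SVP in the gas phase stands at 31.2 kcal/mol below the complex of the two partners; C3-C5 is 1.62 Å long (bond order 0.95), C1-C2 is 2.09 Å long (0.66). At 74% of that stretch the path is not yet at its end: the energy there lies 52.9 kcal/mol above the minimum at the product end of the path. End to end, the step shows a -84.1 kcal/mol reaction energy in electronic energy between the minima at the two ends of the path at B3LYP-D3(BJ)/def2-SVP in the gas phase.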